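`C[C:2]#[N+:8][S-:1].C[C:7](C)=[CH:6]OC(F)(F)F>>C[C:2]1=[N:8][S:1][C@H:6](OC(F)(F)F)[C:7]1(C)C`

`C[C:2]#[N+:8][S-:1].C[C:7](C)=[CH:6]CC#N>>C[C:2]1=[N:8][S:1][C@H:6](CC#N)[C:7]1(C)C`

Each of the two reactions drawn here, read from left to right, is a 1,3-dipolar cycloaddition of a nitrile sulfide to an alkene.

What stays the same in the trifluoromethoxy member and the cyanomethyl member is the nitrile sulfide, a chain that runs from a methyl group through C2 and N8 to S1. N8 carries a formal positive charge, S1 a formal negative one, and C2-N8 is drawn as a triple bond. The frame of the alkene is also common to both: C7 bears two methyl groups and is double-bonded to C6, which bears one hydrogen and one other group. In each reaction two bonds form, C2-C7 and S1-C6, and no bond breaks as drawn. C7-C6 drops to a single bond, and C2-N8 is drawn as a double bond in the product. The one change between the members is the group on C6, an atom that gains a bond to S1. In the trifluoromethoxy member that group is an oxygen joined to C6 and to a carbon with three fluorines; in the cyanomethyl member it is a methylene carbon joined to C6 and to a cyano group. Each product is a neutral five-membered ring of S1, C6, C7, C2 and N8, with all three methyl groups in place and the changed group on C6.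

The level and the medium stay the same throughout: B3LYP-D3(BJ)/def2-SVP, in the gas phase; two barriers that lie 1.0 kcal/mol or less apart count as too close to call; the zero of both barriers is the separated molecules; no structure is optimised anew for the other kind of energy: geometries and harmonic frequencies are those of B3LYP-D3(BJ)/def2-SVP; a zero-point-corrected energy holds the electronic energy and the zero-point energy of the harmonic vibrations.

The trifluoromethoxy member comes to a barrier of 9.9 kcal/mol in electronic energy, the cyanomethyl member to one of 7.2 kcal/mol; between the two lies a gap of 2.7 kcal/mol, the cyanomethyl member being the lower.

In the zero-point-corrected energy one finds a barrier of 10.9 kcal/mol for the trifluoromethoxy member and of 8.5 kcal/mol for the cyanomethyl member; the cyanomethyl member's is the lower by 2.4 kcal/mol.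

Going from electronic energy to the zero-point-corrected energy, the barrier of the trifluoromethoxy member moves by +1.0 kcal/mol, that of the cyanomethyl member by +1.3 kcal/mol; with its sign, as the cyanomethyl member's barrier less the trifluoromethoxy member's, the gap reads -2.7 kcal/mol and then -2.4 kcal/mol: a move of 0.3 kcal/mol.

Across 522 counted pairs of 364 reactions in this class, by size, the median move is 1.1 kcal/mol for a barrier and 0.1 kcal/mol for a gap, and eight gaps of ten move by 0.3 kcal/mol or less; of the 284 pairs whose gap is called in electronic energy, the order in the zero-point-corrected energy is the same in 270, the reverse in none and too close to call in 14; this pair is one of those counted.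

As for a further pair of this class, the gap in the zero-point-corrected energy is usually found within 0.3 kcal/mol of the gap in electronic energy; a single barrier is another matter: its median move, 1.1 kcal/mol, is at least twice the gap's, 0.1 kcal/mol; what is counted is what the change of the kind of energy does to a pair's gap, not the error of the harmonic treatment.

The gap of this pair moves by 0.3 kcal/mol, which lies within the 0.3 kcal/mol that covers eight cases of ten; the pair's order holds: the cyanomethyl member has the lower barrier in electronic energy and in the zero-point-corrected energy.

How often such an estimate holds was counted on some computed cases of the class; for further cases it may hold less often.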